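`CS[C:1](=[S:2])[O:4][c:5]1ccccc1-c1ccc(Br)cc1>>CS[C:1]([S:2][c:5]1ccccc1-c1ccc(Br)cc1)=[O:4]`

`CS[C:1](=[S:2])[O:4][c:5]1ccccc1C(F)(F)F>>CS[C:1]([S:2][c:5]1ccccc1C(F)(F)F)=[O:4]`

Taken from left to right as drawn, each of the two reactions is a 1,3 shift of an aryl group from oxygen to sulfur in O-aryl thiono compounds.

The 4-bromophenyl member and the trifluoromethyl member share the same four reacting atoms: the carbon C1, the sulfur S2, the oxygen O4 and the ring carbon C5. On the left-hand side of each stands the thiono compound: the aryl ring is attached through C5 to O4, O4 is attached to C1, and C1 carries S2 through a double bond. On the right-hand side stands its isomer, with the ring on sulfur and a carbonyl at C1. Reading across, C5-S2 is the new bond and C5-O4 is lost; O4-C1 rises to a double bond and C1-S2 drops to a single bond.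

One group is changed between the members. The 4-bromophenyl member has a second benzene ring there, with bromine at the position opposite its link to the first ring; the trifluoromethyl member has a carbon bearing three fluorines in that place. In either member the group is attached to the ring carbon next to C5, so it is a neighbour of a reacting atom and is not on one. That placement is identical on both sides of each reaction. Counted through the ring, O4 on the left and S2 on the right stand three bonds from the group's first atom.

The level B3LYP-D3(BJ)/def2-SVP and the gas phase are common to the four reaction energies; structures are not part of the comparison: reactants and products are those of B3LYP-D3(BJ)/def2-SVP, and so are the harmonic frequencies; lower means more negative or less positive, and a lower member is named only where the two differ by more than 1.0 kcal/mol; either member's reaction energy is a difference between the reactant and the product, each at its lowest located minimum: right-hand side less left-hand side; a molecule's zero-point-corrected energy takes in, beside the electronic energy, the energy that its harmonic vibrations keep at absolute zero.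

The 4-bromophenyl member's reaction energy in electronic energy amounts to -12.8 kcal/mol, the trifluoromethyl member's to -10.9 kcal/mol; the two differ by 1.9 kcal/mol, with the 4-bromophenyl member the lower.

The 4-bromophenyl member has a reaction energy of -13.3 kcal/mol in the zero-point-corrected energy, the trifluoromethyl member one of -11.5 kcal/mol; the difference comes to 1.8 kcal/mol, and the lower value belongs to the 4-bromophenyl member.

The difference, the trifluoromethyl member's reaction energy less the 4-bromophenyl member's, is what a formal exchange would cost or give: the trifluoromethyl member's reaction forwards together with the 4-bromophenyl member's backwards.

The shifts from electronic energy to the zero-point-corrected energy are -0.5 kcal/mol (the 4-bromophenyl member) and -0.6 kcal/mol (the trifluoromethyl member); the difference was +1.9 kcal/mol and becomes +1.8 kcal/mol: a change of 0.1 kcal/mol.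

The count for this class covers 160 pairs built from 145 reactions: the median shift of a reaction energy is 0.6 kcal/mol in size, the median change of a difference 0.1 kcal/mol; eight in ten differences change by 0.1 kcal/mol or less; 60 pairs can be ranked in electronic energy, and in the zero-point-corrected energy the ranking is unchanged in 57, reversed in none and lost, as too close, in 3; this pair was itself counted for the class.

For a pair of the class that was not counted, take the difference in the zero-point-corrected energy to be its value in electronic energy: within 0.1 kcal/mol of that value eight times out of ten; of the 60 ranked pairs the ranking survives in 57; for a single reaction energy the median shift is 0.6 kcal/mol: at least twice a difference's 0.1 kcal/mol; the accuracy of the harmonic treatment is not what these counts test.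

Held against that rule, this pair's difference changes by 0.1 kcal/mol, within the rule's 0.1 kcal/mol; the ranking is the same both times: the 4-bromophenyl member lies lower in electronic energy and in the zero-point-corrected energy.

How often such an estimate holds was counted on some computed cases of the class; for further cases it may hold less often.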